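How high is the barrier for this step? Before you answer, turn to the drawing.

`[RhH2+:7]<-1<-2(<-[CH2:3]=[CH:5]1CC(CN[C@@H]1C[C@H](N)[C@]3(OCC=CCC3)[C@@H]([C@H]1[OH:1])O)(C)C)(<-[OH:8]C)<-[P:4](CC[P:2]2(C)C)(C)C>>[RhH+:7]<-1([C@@H:5](CC(CN[C@H]2[C@@H]([C@@H](O)[C@]3(CCC=CCO3)[C@@H](N)C2)[OH:1])(C)C)[CH3:3])(<-[OH:8]C)<-[P:4](C)(CC[P:2]1(C)C)C`

Arrows in the drawing mark ligand atoms that lend electrons to the metal, and arrows from neighbouring carbons stand for one side-on hold. What sits on the metal? At the start Rh7 carries bis(dimethylphosphino)ethane and methanol. Rh7 also holds H7, a second hydride and the side-on alkene C5-C3. The methanol is bonded to Rh7 through its oxygen and carries H8. C5 bears a chain that runs through a carbon with two methyl groups and then a nitrogen to a six-membered ring. That ring holds the hydroxyl O1 and shares one carbon with a seven-membered ring containing an oxygen and an alkene. The step is a hydride shift from a cationic rhodium dihydride to the end carbon of a bound alkene. At the start the alkene is already lined up with the bond from Rh7 to H7. Behind coordinates and energies stands OrbMol v2, a neural network potential.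

A blind forecast came first; it saw the kind of step, the drawing and a short note on the start, and no number. The forecaster pictured a crowded cation whose alkene needed little reorganisation, with H7 only having to slide onto C3 through a compact saddle while C5 tightened its hold on the metal. An electrophilic cationic rhodium hydride holding its alkene weakly looked ready to insert easily, and a hydride opposite a phosphorus, if that was the arrangement, would be loosened further. Against that, the forecaster weighed the metal ending up on the substituted carbon C5, whose bulky chain cost some strain and pushed the barrier up a little. The trade of a metal-hydride bond and an alkene pi bond for a carbon-hydrogen bond and a metal-carbon bond seemed mildly favourable, with the opened site partly filled by an agostic contact from the new methyl group or a nearby oxygen of the chain, set against the strained secondary alkyl. At the saddle the forecaster pictured an early-to-middle point, with H7 still clearly tied to the metal.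

Now set the forecast beside the calculation. One arrangement of the ligands was computed. The system bears one positive charge in all, with no counterion. OrbMol v2 imitates ωB97M-V/def2-TZVPD, and a small network trained at that level on like steps corrected its electronic energies. Electronic energies include no zero-point energy, and a hydrogen moves in this step. Counting starts at the starting minimum, in gas-phase electronic energy. The step takes a climb of 5.2 kcal/mol to the saddle point. The path began from a single initial conformer. The guess for the barrier, 7.0 kcal/mol, ended up 1.8 kcal/mol too high.

Where does the energy end up? The second minimum sits 1.2 kcal/mol above the first, and that leaves 4.0 kcal/mol for the reverse step. The guess of -4.0 kcal/mol for the end minus the start turned out 5.2 kcal/mol too low.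

Which bonds change? C3-H7 forms, and Rh7-H7 and Rh7-C3 pass into an agostic contact. Rh7-H7 is 1.58 Å in the starting form, 1.63 Å at the top of the barrier and 1.83 Å in the final form. The guess of 1.67 Å for Rh7-H7 at the saddle point came out 0.04 Å too long. Rh7-C3 is 2.28 Å in the starting form, 2.25 Å at the top of the barrier and 2.31 Å in the final form. C3-H7 is 1.20 Å in the final form. No length is given for C3-H7 at the transition state, where the method is less certain. At the end H7 and C3 are held by Rh7 in an agostic contact, which the drawing omits.

And the alkene? C5-C3 passes from 1.37 Å in the starting form to 1.42 Å at the top of the barrier and to 1.49 Å in the final form. What does C5 do? At the top of the barrier Rh7-C5 is 2.16 Å, in the final form 2.07 Å. What of the phosphorus atoms? Rh7-P4 runs from 2.37 Å through 2.32 Å at the top of the barrier to 2.23 Å. At the top of the barrier Rh7-P2 is 2.30 Å; it is 2.25 Å in the starting form and 2.36 Å in the final form. And the methanol? H8···O1 is 1.8 Å at all three points.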